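`CC(=O)OC[N+:3](=[CH2:6])[CH-:5]/[CH:10]=[CH:7]\[CH3:1]`

Two bonds have to change here, and we write them down at once: H1-C1 breaks and H1-C6 forms. Let us put the step on the board as drawn: `CC(=O)OC[N+:3](=[CH2:6])[CH-:5]/[CH:10]=[CH:7]\[CH3:1]>>CC(=O)OC[N:3]([CH3:6])/[CH:5]=[CH:10]\[CH:7]=[CH2:1]`. The step drawn here, read from left to right, is a [1,6] shift of hydrogen from a methyl group, cis to the dipole on the far carbon of the vinyl group, to the methylene end of a vinyl azomethine ylide, giving an N-methyl-1-aminodiene.

We start on the left. C1 is the methyl carbon, and it carries H1, the hydrogen that moves. C1 is joined to C7, C7 is double-bonded to C10, and C10 is joined to C5. C5 carries the minus sign of the ylide and is bonded to N3, which carries the plus sign. N3 is double-bonded to C6, the methylene end, and it also holds a chain that ends in an ester group. That chain looks the same on both sides of the arrow. So H1 has to travel from C1, at one end of the conjugated stretch, to C6, at the other.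

Now the right side. N3-C6 drops to a single bond, and C6 becomes the methyl carbon on N3. C7-C10 drops to a single bond. C1-C7 rises to a double bond, and C10-C5 rises to a double bond. C1 becomes the methylene end of the diene. The plus and the minus are gone from the drawing. We can also count hydrogens: C6 starts with two and C1 with three, and on the right C6 has three and C1 has two. C5, C10 and C7 each carry one hydrogen on both sides.

To walk this path with numbers, we put two conventions on the board. Unless the sentence names something else, read every energy as electronic energy at B3LYP-D3(BJ)/def2-SVP in the gas phase and every barrier as measured from the minimum at the reactant end of the path. For the bonds, charges are IAO charges and bond orders are Wiberg bond orders in the IAO basis.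

Look at H1 and its two carbons, C1 and C6: once 1% of the stretch of the path in which the bonds change lies behind, the electronic energy at B3LYP-D3(BJ)/def2-SVP in the gas phase has come to 0.6 kcal/mol above the minimum at the reactant end of the path; H1-C6 measures 1.93 Å (bond order 0.10), H1-C1 measures 1.13 Å (0.84).

Where does the transition state lie? The transition state comes at 36% of the stretch of the path in which the bonds change. How high does it stand? The calculation gives a 2.1 kcal/mol barrier above the minimum at the reactant end of the path, in electronic energy at B3LYP-D3(BJ)/def2-SVP in the gas phase. Beside that number it also has a 4.5 kcal/mol barrier above the minimum at the reactant end of the path, in electronic energy at ωB97M-V/def2-TZVP//B3LYP-D3(BJ)/def2-SVP in the gas phase.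

How far have H1-C1 and H1-C6 moved at that point? At the transition state the two forming and breaking bonds stand, on average, at 28% of their change in bond order; under 40% counts as early and over 60% as late, so it is early; the per cent of the stretch measures something else, the place on the way. Along the path the bonds change in one stage.

We go on along the path and look again at H1 with C6 and C1: once 98% of the stretch of the path in which the bonds change lies behind, the electronic energy at B3LYP-D3(BJ)/def2-SVP in the gas phase has come to 20.8 kcal/mol below the minimum at the reactant end of the path; H1-C6 measures 1.10 Å (bond order 0.89), H1-C1 measures 1.94 Å (0.05). At 98% of that stretch the path is not yet at its end: the energy there lies 5.2 kcal/mol above the minimum at the product end of the path. For the step as drawn, the calculation has a -26.0 kcal/mol reaction energy between the minima at the two ends of the path, in electronic energy at B3LYP-D3(BJ)/def2-SVP in the gas phase.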